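What did the forecaster have in hand, and what was missing? It had two drawn molecules, the list of bonds that change, and the method to be used. It had no energy, no length and no bond order. To name the molecules: partner A is `C[Si](C)(C)[N:9]=[N+:4]=[N-:7]`, which bears N4, N7 and N9, and partner B is `[CH:2]#[C:6]Br`, which bears C2 and C6. In partner A a trimethylsilyl group sits on N9, N4 is the middle nitrogen and N7 is the free end. In partner B the bromine sits on C6, while C2 carries the hydrogen. The drawn product is a five-membered ring in which N9-C2 forms and N7-C6 forms.

Which of the two new bonds would be the shorter one at the saddle point? The forecaster mistakenly reasoned that N7 carries the greater part of the negative charge of partner A and should therefore attack as the nucleophilic end, which in an azide is in fact the substituted nitrogen, here N9. It thought that the bromine should make C6 the carbon best able to take up electron density. The forecaster argued that the silyl group should leave N9 the less reactive end, so that the bond from N9 to C2 would trail. It expected N7-C6 to be clearly the shorter of the two contacts.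

How high would the climb be? The forecaster thought that the halogen should bring the frontier orbital of partner B down and that the silyl group should push the donor orbital of partner A up. Both effects were expected to trim the barrier relative to an unsubstituted pair. Where on the way would the saddle point lie? The forecaster judged that long forming bonds should be set against the bending of the three-nitrogen unit, and it concluded that the transition state would be central.

What must be known to test the geometry? The two distances in the optimised saddle point, whose reacting atoms form a ring of five. For the bond at the silylated nitrogen the optimised structure has an N9-C2 distance of 2.14 Å at the transition state. On this contact, the forecast of 2.35 Å for N9-C2 came out 0.21 Å too long. The other end of the ring shows an N7-C6 distance of 2.22 Å. The forecast of 2.15 Å for N7-C6 came out 0.07 Å too short, which counts as a hit. Set side by side, N9-C2 at the transition state, 2.14 Å, is shorter than N7-C6, 2.22 Å. The forecast that N7-C6 would be clearly the shorter contact does not hold.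

Is this stationary point a true saddle, and which motion carries it? The vibrational analysis yields a single imaginary frequency of 462i cm-1. Within that mode, N7-C6 makes up 62% of the stretching of the two forming bonds in the imaginary mode.

What does the barrier consist of, and from where is it counted? A convention is needed here: unless something else is named, an energy here is an electronic energy at ωB97M-V/def2-TZVP on geometries from B3LYP-D3(BJ)/def2-SVP in the gas phase, and a barrier is counted from the complex of the two partners. A split into the deformation of each molecule and their mutual attraction is available from the separated molecules: the 18.4 kcal/mol of electronic energy to distort partner A, the 10.4 kcal/mol of electronic energy to distort partner B and the electronic interaction energy of -11.4 kcal/mol between them add up to the barrier of 17.4 kcal/mol in electronic energy above the separated molecules at B3LYP-D3(BJ)/def2-SVP in the gas phase. Between the two deformations, the electronic distortion energy of partner A at B3LYP-D3(BJ)/def2-SVP in the gas phase, 18.4 kcal/mol, is larger than that of partner B, 10.4 kcal/mol. What is the climb when it is counted from the complex? For it the calculation finds a barrier of 25.6 kcal/mol in electronic energy above the complex of the two partners at ωB97M-V/def2-TZVP//B3LYP-D3(BJ)/def2-SVP in the gas phase. As for the height, the blind forecast of 17.0 kcal/mol for the barrier in electronic energy above the complex of the two partners at ωB97M-V/def2-TZVP//B3LYP-D3(BJ)/def2-SVP in the gas phase came out 8.6 kcal/mol too low. Beyond the saddle point lies a reaction energy of -68.4 kcal/mol in electronic energy between the minima at the two ends of the path at ωB97M-V/def2-TZVP//B3LYP-D3(BJ)/def2-SVP in the gas phase.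

How far along is the bonding when the top is reached? Lengths alone leave that open, and a measure of bonding has to be fixed: by bond order is meant the Wiberg bond order in the IAO basis, by charge the IAO charge, at B3LYP-D3(BJ)/def2-SVP. With that measure, N9-C2 has covered 24% of the way to its product bond order at the transition state, and N7-C6 has covered 21% of the way to its product bond order. The triple bond of partner B can be asked the same thing, and the saddle point shows C2-C6 with a bond order of 2.51. For the pair of new bonds, on average the two forming bonds stand at 23% of their change in bond order. Regarding the place of the saddle point on the path, the blind forecast that the transition state would be central does not hold: the saddle point is early.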